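How high is the barrier of this step, and what does its transition state look like?

Let us begin with what the forecaster could see, and what not. The forecaster saw the structures, the bonds that change, the level and the medium, and it saw no number of the calculation. You and I should start from the same place, so here is the reaction as drawn: `CC[C:9](=[O:3])[C@:4](O)([O-:8])[C:5](C)(C)C>>CC[C@@:9]([O-:3])([C:4](O)=[O:8])[C:5](C)(C)C`.

Read the left side atom by atom. C4 carries a hydroxyl group, the oxygen O8 with the negative charge, the tert-butyl carbon C5 and the carbonyl carbon C9. C9 carries an ethyl group and its double bond to O3. Now read the right side. C5 sits on C9, O3 bears the negative charge, and C4 is the carbon of a carboxylic acid group with O8 as its carbonyl oxygen. Both sides carry one negative charge. C9 has three neighbours on the left and four on the right, and C4 goes from four neighbours to three. So C5-C9 forms and C4-C5 breaks. C9-O3 drops to a single bond, and O8-C4 rises to a double bond.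

The step drawn here, read from left to right, is a 1,2-shift of a carbon group in the hydroxide adduct of an aliphatic 1,2-diketone, the migration step of the benzilic acid rearrangement.

From these structures the forecaster built its picture. The forecaster reasoned that the negatively charged oxygen on C4 would push electron density into the breaking bond. It reasoned that the carbonyl on C9 would accept that density. The forecaster judged a tertiary alkyl carbon to be a poor carrier of the partial negative charge on a migrating group. It expected a barrier above that of a migrating aryl group. The forecaster also thought that the charge would spread over the oxygens at C4 and C9. The forecaster pictured a bridged transition state with C5 partly bonded to C4 and C9 at once. The forecaster assumed that the migrating carbon would sit a little closer to its origin. It expected C4-C5 to be the shorter of the two partial bonds. The forecaster reasoned that such a bridged structure would be intrinsically symmetric. It concluded that the transition state would be central.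

Now we turn to the calculation, and to the height of the climb. Energies are given in electronic energy at ωB97M-V/def2-TZVP//B3LYP-D3(BJ)/ma-def2-SVP (with p functions on hydrogen) in a conductor-like polarizable continuum model of water, unless something else is named, and a barrier is counted from the minimum at the reactant end of the path; the geometries were optimised in that medium too. With the saddle point and the minima on both sides kept as optimised at B3LYP-D3(BJ)/ma-def2-SVP (with p functions on hydrogen), the barrier in electronic energy above the minimum at the reactant end of the path in a conductor-like polarizable continuum model of water comes to 15.3 kcal/mol at B3LYP-D3(BJ)/ma-def2-SVP (with p functions on hydrogen), 14.0 kcal/mol at B3LYP-D3(BJ)/def2-TZVP, 15.8 kcal/mol at PBE0-D3(BJ)/def2-TZVP, 20.2 kcal/mol at ωB97X-D/def2-TZVP and 21.7 kcal/mol at ωB97M-V/def2-TZVP. The blind forecast of 22.0 kcal/mol for the barrier in electronic energy above the minimum at the reactant end of the path at ωB97M-V/def2-TZVP//B3LYP-D3(BJ)/ma-def2-SVP (with p functions on hydrogen) in a conductor-like polarizable continuum model of water was 0.3 kcal/mol too high, which counts as a hit.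

The step as a whole comes with a reaction energy in electronic energy between the minima at the two ends of the path at ωB97M-V/def2-TZVP//B3LYP-D3(BJ)/ma-def2-SVP (with p functions on hydrogen) in a conductor-like polarizable continuum model of water that comes to -5.3 kcal/mol. One more number on the climb concerns the medium. Going from the gas phase to a conductor-like polarizable continuum model of water at B3LYP-D3(BJ)/ma-def2-SVP (with p functions on hydrogen), both on the geometries optimised in a conductor-like polarizable continuum model of water, in electronic energy, raises the barrier, counted from the reactant at its lowest located minimum, by 1.1 kcal/mol.

Next we look at the geometry of the saddle point, which carries a single imaginary frequency of 203i cm-1. C4-C5 makes up 77% of the stretching of the two forming and breaking bonds in the imaginary mode, and C5-C9 makes up 23% of the stretching of the two forming and breaking bonds in the imaginary mode.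

For the forming bond, the optimised structures give C5-C9 measuring 1.62 Å at the product end of the path and C5-C9 measuring 2.39 Å at the transition state. The forecast of 2.20 Å for C5-C9 was 0.19 Å too short.

For the breaking bond, they give C4-C5 measuring 1.60 Å at the reactant end of the path and C4-C5 measuring 2.23 Å at the transition state. The forecast of 2.05 Å for C4-C5 was 0.18 Å too short.

One definition is needed before we go on: by bond order is meant the Wiberg bond order in the IAO basis, by charge the IAO charge, at B3LYP-D3(BJ)/ma-def2-SVP (with p functions on hydrogen). How far have the bonds come? The two bonds that form and break show a C5-C9 bond order of 0.24 at the transition state and a C4-C5 bond order of 0.33. The two bonds between carbon and oxygen show an O8-C4 bond order of 1.44 and a C9-O3 bond order of 1.51. C5-C9 stands at 26% of its change in bond order, and C4-C5 stands at 64% of its change in bond order. The two forming and breaking bonds have made 45% of their change in bond order on average, and the calculation assigns a synchronicity of 0.58 at the transition state. The path runs in one stage, and along the path C5-C9 lags behind C4-C5. The blind forecast that the transition state would be central holds: the saddle point is central.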